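For the step `[H]/N=C/[CH:7]=[CH:8]/[O:2][C:4]#N>>[H]/N=C/[CH:7]([C:4]#N)[CH:8]=[O:2]`, which bonds change between the labelled atoms, and how high is the barrier? A class here gathers steps in which the same bonds change; in this step a carbon-carbon bond forms, a carbon-oxygen bond breaks, a carbon-oxygen single bond becomes a double bond and a carbon-carbon double bond becomes a single bond; its fellow members are steps that start from one molecule, from a public data set, recomputed here. Membership goes by the changing bonds and by which of them share an atom, not by what else the molecule bears; the largest member has 10 non-hydrogen atoms.

C7 carries one hydrogen and is bonded to the imine carbon, which bears its own hydrogen and a double bond to a nitrogen that carries a hydrogen. C8 carries one hydrogen and O2, and C7 and C8 are joined by a double bond. O2 has two single bonds, one to C8 and one to C4. C4 bears no hydrogen and has a triple bond to its nitrogen, and with that nitrogen it makes up the cyano group. The reactant is an open chain and neutral, with the imine group at one end and the cyano group at the other. C7-C4 forms, O2-C4 breaks, C8-O2 rises to a double bond and C8-C7 drops to a single bond. The cyano group changes its point of attachment from O2 to C7. At the saddle point, C7, C8, O2 and C4 form a ring of four atoms. New in the product is an aldehyde group, in which C8 bears a hydrogen and the doubly bonded O2, and C7 now has four single bonds: to its hydrogen, the imine carbon, C8 and C4.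

On geometries from B3LYP-D3(BJ)/def2-SVP throughout: electronic energies in the gas phase, with barriers from the minimum at the reactant end of the path. This step's barrier is 64.4 kcal/mol at B3LYP-D3(BJ)/def2-SVP and 64.2 kcal/mol at ωB97M-V/def2-TZVP: it moves by -0.2 kcal/mol. Over 82 steps of the class, computed alike, that change has a median of +1.4 kcal/mol; its middle eight tenths run from -0.2 kcal/mol to +2.8 kcal/mol: this step lies at the lower edge of that span. The class moves by +1.4 kcal/mol in the median, by less than its allowance; on a single step the median may help or not; what carries over to a next step computed alike is the barrier at B3LYP-D3(BJ)/def2-SVP plus the class's median, with an allowance of 1.6 kcal/mol, as an estimate of the barrier at ωB97M-V/def2-TZVP: in the class itself that held for eight of ten or more of the steps. Left as it stands, this step's 64.4 kcal/mol at B3LYP-D3(BJ)/def2-SVP lies 0.2 kcal/mol from its barrier at ωB97M-V/def2-TZVP; adding the median gives 65.8 kcal/mol and leaves 1.6 kcal/mol: within the allowance; for this one step adding the median widens the miss. This step belongs to the 82 steps counted.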